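Question: for the step `Fc1cccc([NH2+:8][BH3-:6])c1.C/[CH:2]=[N:5]/C>>Fc1cccc([NH:8][BH2:6])c1.C[CH2:2][NH:5]C`, which bonds are made and broken, and how high is the barrier? H8-N5 and H6-C2 have to be made, and H8-N8 and B6-H6 have to be broken. As drawn, from left to right, this step is a transfer of two hydrogens from an amine borane to an imine. The amine borane `Fc1cccc([NH2+:8][BH3-:6])c1` is neutral overall and carries two formal charges, the plus on N8 and the minus on B6. N8 is bonded to B6, to H8, to a second hydrogen and to a benzene ring. That six-membered ring has a fluorine in the meta position relative to N8. B6 bears three hydrogens, H6 among them, and no other group. The imine `C/[CH:2]=[N:5]/C` has a double bond between C2 and N5. C2 bears a methyl group and one hydrogen, while N5 bears a methyl group and no hydrogen. The two hydrogens that change place start on neighbouring atoms, H6 on B6 and H8 on N8, and they end on neighbouring atoms, the former H6 on C2 and the former H8 on N5. H6 thus passes from boron to carbon, and H8 passes from one nitrogen to the other. C2-N5 drops to a single bond. No bond of the ring, of the fluorine or of either methyl group changes. New in the amine `C[CH2:2][NH:5]C` are a second hydrogen on C2 and a hydrogen on N5. In `Fc1cccc([NH:8][BH2:6])c1` the formal charges are gone, B6 bears two hydrogens and N8 one, and B6-N8 is drawn as a single bond on both sides of the reaction. Both barriers are electronic energies in the gas phase, counted from the complex of the two partners, on geometries from B3LYP-D3(BJ)/def2-SVP. From the separated molecules this step's barrier at B3LYP-D3(BJ)/def2-SVP reads 1.3 kcal/mol; they first bind to a complex 16.1 kcal/mol below them, and from that complex the barriers here are counted. The depth of the complex is no sharp number here: in a double-zeta basis close partners borrow each other's basis functions, and that lowers both the complex and the transition state by a few kcal/mol against the separated molecules. This step's barrier is 17.4 kcal/mol at B3LYP-D3(BJ)/def2-SVP and 18.2 kcal/mol at B3LYP-D3(BJ)/def2-TZVP: it moves by +0.8 kcal/mol. In its class, 55 steps computed alike, the same change comes to +1.9 kcal/mol in the median and to between +1.0 kcal/mol and +2.6 kcal/mol in eight of ten: this step lies under the lower end of that span. Add the class's median to a barrier at B3LYP-D3(BJ)/def2-SVP: in eight of ten or more of these steps the sum lay within 0.9 kcal/mol of the barrier at B3LYP-D3(BJ)/def2-TZVP; on a next step of the class allow for as much. For this step the sum is 19.3 kcal/mol and the barrier at B3LYP-D3(BJ)/def2-TZVP 18.2 kcal/mol: 1.1 kcal/mol apart, outside the allowance; taken as it is, the barrier at B3LYP-D3(BJ)/def2-SVP misses that at B3LYP-D3(BJ)/def2-TZVP by 0.8 kcal/mol; this step is one of the 55 steps counted.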